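One bond has to be made and one broken in `c1cc([C@H:5]([CH:2]=[CH2:6])[S:4][C:9]#[N:1])ccn1>>c1cc(/[CH:5]=[CH:2]/[CH2:6][N:1]=[C:9]=[S:4])ccn1`: N1-C6 forms and S4-C5 breaks. The starting molecule carries three groups besides hydrogen on the stereogenic carbon C5: a pyridine ring, joined through the ring carbon opposite its nitrogen; the vinyl group of C2 and C6, whose end C6 is an unsubstituted methylene; and the sulfur S4. That sulfur bears the cyano group, with carbon C9 triply bonded to the terminal nitrogen N1. The atoms N1, C9, S4, C5, C2 and C6 run as an unbranched chain whose ends, N1 and C6, become joined, and at the transition state these reacting atoms form a ring of six atoms. Along the chain, C2-C6 drops to a single bond, C5-C2 rises to a double bond, C9-S4 rises to a double bond and N1-C9 drops to a double bond. The new double bond between C5 and C2 is drawn in the (E) form, and C5, now bearing the pyridine ring, is no longer stereogenic. C6 is a methylene carrying N1, and the sulfur is the terminal atom, bound to C9 alone.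

The numbers of 35 reactions of our own computing, each, as drawn, a [3,3]-sigmatropic rearrangement of an allylic cyanate or thiocyanate to an isocyanate or isothiocyanate, stand together on a card (a summary in numbers, counted over reactions of one class) of this reaction's class; these reactions all start from an allyl thiocyanate; the card takes, of each reaction, the path that forms the new stereogenic double bond in the (E) form. At ωB97M-V/def2-TZVP//B3LYP-D3(BJ)/def2-SVP in the gas phase, all energies are electronic; a barrier counts from the minimum at the reactant end of the path. The barriers on the card centre on a median of 22.8 kcal/mol and, for eight of ten, stay between 22.5 kcal/mol and 25.4 kcal/mol. For a member left out, the estimate by the others' median lies 1.0 kcal/mol from its calculated barrier on the mean; it comes within two kcal/mol for 74% of the members. For this reaction the estimate, the median of the other members, is 22.8 kcal/mol. Computed for this reaction itself, the barrier is 23.1 kcal/mol. That lies inside the span of the card's middle eight tenths. Estimate and calculation lie 0.3 kcal/mol apart, the estimate too low; on the mean the card errs by 1.0 kcal/mol, so this miss is the smaller. At the saddle point, N1-C6: between 2.16 Å and 2.25 Å in eight of ten of the card's reactions, 2.24 Å by the card's estimate, 2.24 Å in the calculation; S4-C5: between 2.60 Å and 2.69 Å in eight of ten of the card's reactions, 2.65 Å by the card's estimate, 2.64 Å in the calculation.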